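The substrate is an allyl vinyl ether whose allyl terminus carries a tert-butoxy group; the product is an aldehyde with a vinyl group and the tert-butoxy group on the same carbon.

`CC(C)(C)O/[CH:3]=[CH:7]/[CH2:5][O:1][CH:6]=[CH2:8]>>CC(C)(C)O[C@@H:3]([CH2:8][CH:6]=[O:1])[CH:7]=[CH2:5]`

As drawn, C8-C3 forms and O1-C5 breaks, and the reacting atoms form a ring of six atoms at the transition state, a chair.

Reactant end of the path, transition state, product end: in that order, the Wiberg orders (IAO basis, at B3LYP-D3(BJ)/def2-SVP) of the bonds that change: C8-C3 0.00, 0.28, 0.97; O1-C5 0.92, 0.32, 0.00; C6-O1 1.07, 1.44, 1.94; C5-C7 1.04, 1.51, 1.97; C8-C6 1.87, 1.50, 1.00; C7-C3 1.80, 1.38, 1.00.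

The bond O1-C5 joins the ether oxygen to the allylic methylene group, and C8-C3 joins the vinyl methylene end to the carbon that bears the tert-butoxy group; in the calculation, at the transition state O1-C5, which breaks, has gone through 65% of its change in bond order, the most among the bonds that form or break, and C8-C3, which forms, through 29%, the least.

A synchronicity of 1 would mean that the bonds that form or break (C8-C3 and O1-C5) have all gone through the same share of their change in bond order at the transition state; it is 0.62, and the bonds that only change their order are not counted in it.

O1-C5 makes up 56% of the stretching of the two forming and breaking bonds in the transition state's imaginary mode (381i cm-1): the largest share.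

Again reactant end, transition state, product end of the path: the labelled atoms' IAO charges, at B3LYP-D3(BJ)/def2-SVP, in e: C8 -0.37, -0.36, -0.29; C6 0.07, 0.14, 0.27; O1 -0.33, -0.44, -0.37; C5 -0.03, -0.15, -0.29; C7 -0.23, -0.20, -0.13; C3 0.07, 0.14, 0.11.

C5 is the methylene carbon of the allyl part, bonded to O1 in the reactant and a terminal alkene carbon in the product. O1 is the ether oxygen between that methylene group and the vinyl group, and it is the aldehyde oxygen of the product. The computed charges show that among the labelled atoms C5 and O1 have become more negative on the way to the transition state, by 0.12 e and 0.11 e, more than any other.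

The Wiberg orders of an atom's own changing bonds, summed at the reactant end of the path, then at the transition state, then at the product end: C5 (O1-C5 and C5-C7): 1.96, 1.83, 1.97, with its lowest value at the transition state; O1 (O1-C5 and C6-O1): 1.99, 1.76, 1.94, with its lowest value at the transition state.

For the passage of the allyl vinyl ether through the chair, the calculation gives a barrier of 32.3 kcal/mol in electronic energy above the reactant at its lowest located minimum at ωB97M-V/def2-TZVP//B3LYP-D3(BJ)/def2-SVP in the gas phase.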